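Begin with the ring in which the bonds change, and read it from the reaction as drawn: `CCO/[CH:7]=[CH:6]/[CH2:1][O:9][C:2](C)=[CH2:4]>>CCO[C@H:7]([CH2:4][C:2](C)=[O:9])[CH:6]=[CH2:1]`. At the transition state the reacting atoms form a ring of six atoms, a boat. Which atoms are they? Walk along the reactant from its terminal methylene carbon. C4 is double-bonded to C2. C2 carries a methyl group and is bonded to O9. O9 is bonded to C1, a methylene carbon, and C1 is bonded to C6. C6 is double-bonded to C7, and C7 carries the ethoxy group. You are looking at a chain of six atoms with a double bond at each end and the bond O9-C1 at its centre.

What happens to that chain? Its two ends meet: C4-C7 forms, a new carbon-carbon bond. O9-C1 breaks in the same step. Now follow the double bonds. C4-C2 drops to a single bond, and C2-O9 rises to a double bond, so C2 becomes a ketone carbon, bonded to its methyl group and to C4. C6-C7 drops to a single bond, and C1-C6 rises to a double bond, so C1 and C6 form a terminal vinyl group. Count the double bonds on each side of the arrow. The reactant has two between carbons; the product has one between carbons and one between carbon and oxygen. Neither structure as drawn carries a formal charge. In the product C7 bears four different groups: hydrogen, the ethoxy oxygen, C4 and C6.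

How high is the barrier to this reorganisation? No structure was relaxed in a solvent: each number there rests on single points at the gas-phase geometries and is set against the gas phase; energies are electronic, at B3LYP-D3(BJ)/def2-SVP, the barrier counted from the minimum at the reactant end of the path; 0.5 kcal/mol or less counts as about the same. For this step the calculation finds a barrier of 27.9 kcal/mol in the gas phase. The ethoxy group stands on C7 on both sides of the arrow. The conductor-like model lowers the barrier by 2.4 kcal/mol in acetonitrile and lowers it by 1.3 kcal/mol in toluene. The methyl group stands on C2 on both sides of the arrow. SMD lowers the barrier by 2.0 kcal/mol in acetonitrile and lowers it by 1.2 kcal/mol in toluene. The conductor-like model and SMD lie within 0.5 kcal/mol of each other in the barrier, for each solvent. Charges are IAO charges. The labelled atoms are, as drawn, the six chain atoms C4, C2, O9, C1, C6 and C7: at them C4-C7 forms, O9-C1 breaks, C2-O9 and C1-C6 rise to double bonds, and C4-C2 and C6-C7 drop to single bonds. The labelled atoms bear 0.29 e more charge, whatever its sign, at the transition state than at the reactant end of the path. Of every 100 steps computed alike whose labelled atoms bear over 0.10 e more charge, signs aside, at the transition state, acetonitrile in the conductor-like model lowers the barrier in 64, leaves it about the same in 20 and raises it in 16: this step is one of the 64 with the lower barrier; in SMD acetonitrile lowers this step's barrier.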